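The first reaction is drawn as `C[CH:1](C)[N:6]=[CH2:3]>>C[C-:1](C)[NH+:6]=[CH2:3]`, and the second reaction as `C=[C:4]([CH:2]=[N+:9]=[C-:8]C)[CH2:12]C>>C=[C:4]=[CH:2]/[N:9]=[C:8](/C)[CH2:12]C`. How do the barrier of the hydrogen shift in the imine and the barrier of the ethyl shift along the charged unsaturated chain stand to each other, in electronic energy and in free energy?

The reactant of the first reaction is an imine, and its drawing carries no formal charge. Its nitrogen, N6, is double-bonded to a methylene end, C3, and single-bonded to C1. C1 is the central carbon of an isopropyl group: it carries two methyl groups and one hydrogen, H1. The hydrogens of the drawing sit on the methylene end, on the two methyl groups and on C1, and N6 carries none at the start. H1 moves from C1 to N6, the atom directly next to it. In the imine, N6-H1 forms and C1-H1 breaks. The heavy atoms keep their neighbours: C1 stays joined to N6, N6 stays joined to C3, and both methyl groups stay on C1. C3 and N6 are drawn doubly joined on both sides of the arrow, and C1 and N6 singly joined on both sides. At the end, N6 has three neighbours, namely C1, C3 and the former H1, while C1 is bonded to N6 and to the two methyl groups. A pair of formal charges stands in the product that was absent from the reactant: plus on N6 and minus on C1. The product is an ylide, with the negative carbon bonded directly to the positive nitrogen.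

The reactant of the second reaction is an open chain that is charged from the start. C4 is the branch point: it carries a terminal methylene group through a double bond, an ethyl group through C12, and C2, a carbon with one hydrogen. C2 is double-bonded to N9, and N9 is double-bonded to C8, which carries a methyl group. The formal charges sit on neighbouring atoms, plus on N9 and minus on C8. The hydrogens sit on the terminal methylene group, on C2, on the methyl group of C8 and on the ethyl group, while C4, N9 and C8 carry none. The ethyl group moves from C4 to C8, and C2 and N9 lie between these two atoms. Along the chain, C12-C8 forms and C12-C4 breaks. C2-C4 rises to a double bond, and C2-N9 drops to a single bond. N9 and C8 are drawn doubly joined on both sides of the arrow. C4 has three carbon neighbours at the start and two at the end, and C8 goes from two neighbours to three. C4 now stands between two double bonds, one to the terminal methylene group and one to C2, which makes an allene unit. C8 ends with a methyl group and an ethyl group, and the drawing of the product carries no formal charge. The product is an imine with an allenyl group on its nitrogen.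

Both reactions shift a unit from one atom of an open chain to another, and both products hold a double bond between carbon and nitrogen. In the first reaction the unit is a hydrogen, and it ends on the nitrogen next door. In the second reaction the unit is an ethyl group, and it ends on a carbon three bonds away from where it started. The first reaction creates a pair of formal charges, and the second reaction removes one. The bond that breaks joins carbon to hydrogen in the first reaction and carbon to carbon in the second reaction. Side by side, one or more of the bonds that form or break in the first reaction end at a hydrogen atom, in the second reaction none does; both start from one molecule and end as one; the two are paired because their electronic barriers lie within 5.0 kcal/mol, their heavy atoms within three, they share no molecule and are not of one class.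

All barriers here stand at ωB97M-V/def2-TZVP on geometries from B3LYP-D3(BJ)/def2-SVP in the gas phase; each barrier is counted from the minimum at the reactant end of the path. Zero-point and thermal terms come from a frequency calculation at B3LYP-D3(BJ)/def2-SVP, at 298.15 K. The first reaction's barrier in kcal/mol: electronic energy 68.2; with zero-point energy 64.3; enthalpy 64.3; free energy (harmonic, 1 atm) 64.4; free energy (low modes after Grimme, 1 M) 64.4. For the second reaction, in kcal/mol: 69.1 in electronic energy, 66.8 with zero-point energy, 66.5 as an enthalpy, 67.5 as a free energy (harmonic, 1 atm), 67.3 as a free energy (low modes after Grimme, 1 M). A move of the standard state from 1 atm to 1 M changes neither free-energy barrier: one species goes in and one saddle point comes out in each reaction. Apart from the standard state, the last step moves the first reaction's barrier by about -0.1 and the second's by about -0.2 kcal/mol: the low modes' treatment after Grimme.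

In electronic energy the two barriers lie within 1.0 kcal/mol of each other; in free energy (low modes after Grimme, 1 M) the second reaction's is the higher by 2.9 kcal/mol. Zero-point energy changes the first reaction's barrier less the second's by -1.6, the step to enthalpy by +0.3, the step to free energy by -0.9 and the last step by +0.2 kcal/mol: -2.0 kcal/mol in all, from -0.9 kcal/mol in electronic energy to -2.9 kcal/mol in free energy (low modes after Grimme, 1 M); a plus raises the first reaction's barrier against the second's. The largest of the four parts is that of zero-point energy; that step leads in 74 of every 100 pairs of this kind (a hydrogen at the changing bonds in one reaction alone; both from one molecule to one) chosen as this one is, computed alike, in which one step leads at all. Zero-point energy shifts the first reaction's barrier by -3.9 and the second reaction's by -2.3 kcal/mol; the lower of the two steps is the first reaction's.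

In the imine, C1-H1 joins H1 to the carbon that carries the two methyl groups, directly next to N6. The drawings show nine bonds to hydrogen at the start of the first reaction and eleven at the start of the second. Above 2,500 cm-1 the first reaction has nine modes in the reactant and eight at the saddle point, the second eleven and eleven; in both the first count equals the number of bonds to hydrogen atoms; the first reaction has one such mode fewer at its saddle point and one bond to hydrogen that breaks, C1-H1; the second reaction has none fewer and none that breaks. Of the two zero-point steps the modes above 2,500 cm-1 give -4.4 in the first reaction and -0.1 kcal/mol in the second, the lower in the first reaction; all other modes together give +0.5 in the first and -2.2 kcal/mol in the second. As in 79 of 100 pairs of this kind, the reaction with a hydrogen among the atoms whose bonds form or break has the lower zero-point step; this share is counted over all pairs of the kind, and asks only which zero-point step is the lower. The modes above 2,500 cm-1 are the stretches of the bonds to hydrogen; in the first reaction the hydrogen whose bond breaks has no such stretch at the saddle point, and that stretch's zero-point energy comes off the barrier; all other modes together close again 2.7 kcal/mol of the gap of 4.3 kcal/mol that the modes above 2,500 cm-1 put between the two zero-point steps.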